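Let's read the reaction as drawn, and you start with the groups on its reacting atoms: `C[S@@:7](=O)[O:8][CH2:9][C:4]#[C:2]c1ccc(F)cc1>>C[S@@:7](=O)(=[O:8])[C:2](c1ccc(F)cc1)=[C:4]=[CH2:9]`. As drawn, from left to right, this step is a [2,3] rearrangement of a propargyl sulfinate to an allenyl sulfone.

What do you find at sulfur on the left? S7 carries a methyl group and a doubly bonded oxygen, and it is singly bonded to O8. O8 links S7 to the methylene carbon C9, and C9 is joined to C4, one end of a carbon-carbon triple bond. What sits at the other end of that triple bond? C2, which bears a para-fluorophenyl group. Now the right side: what molecule stands there? An allene with a sulfone on one end. C9 is its terminal methylene, C4 is its middle carbon, and C2 holds the para-fluorophenyl group and the sulfur. S7 there has its methyl group and two doubly bonded oxygens, one of them O8. Which bonds are new, and which are gone? C2-S7 forms, a new bond between sulfur and the carbon that bears the ring. C9-O8 breaks, and the oxygen leaves the methylene carbon. O8-S7 rises to a double bond, C4-C9 rises to a double bond, and C2-C4 drops from a triple to a double bond.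

The geometries come from B3LYP-D3(BJ)/def2-SVP and stay the same at both levels; a reaction energy is the difference between the reactant and the product, each at its lowest located minimum; electronic energies in the gas phase are used throughout. For this step the calculation gives a reaction energy of 5.5 kcal/mol at B3LYP/def2-SVP and of 1.6 kcal/mol at B3LYP-D3(BJ)/def2-SVP: the reaction energy shifts by -3.9 kcal/mol. For this class (78 counted steps), the same change of level shifts the reaction energy by -2.6 kcal/mol in the median, by -4.3 kcal/mol to -0.1 kcal/mol in eight of ten; among those counted, this step lies inside that span. For a further step of this class, the estimate of the reaction energy at B3LYP-D3(BJ)/def2-SVP is the value at B3LYP/def2-SVP less 2.6 kcal/mol, usually to within 2.5 kcal/mol, as far as that span reaches from the median; what the margin covers is the shift's spread among the counted steps, not the error of either level. Applied to this step, the rule turns 5.5 kcal/mol into 2.9 kcal/mol (less 2.6 kcal/mol), where B3LYP-D3(BJ)/def2-SVP gives 1.6 kcal/mol; 1.3 kcal/mol apart, inside the margin.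

How often such an estimate holds was counted on some computed cases of the class; for further cases it may hold less often.

The def2-SVP basis is too small for the bonds of oxidised sulfur. B3LYP-D3(BJ)/def2-SVP puts this step's reaction energy too high: on the same geometries ωB97M-V/def2-TZVP gives -11.9 kcal/mol. In electronic energy the step is therefore downhill, not uphill.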